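`C[C@H:8]1[O:5][C@H:1]2CC[C@H:6]21`

Which of the bonds C8-C6, O5-C1, C1-C6 and C8-O5 are broken, and which become double bonds, in `C[C@H:8]1[O:5][C@H:1]2CC[C@H:6]21>>C[CH:8]=[O:5].C1C[CH:1]=[CH:6]1`?

A class here gathers steps in which the same bonds change; in this step a carbon-carbon bond breaks, a carbon-oxygen bond breaks, a carbon-carbon single bond becomes a double bond and a carbon-oxygen single bond becomes a double bond; its fellow members are steps that start from one molecule, from two public data sets, recomputed here. The class takes in which changing bonds share an atom and leaves out all else in a structure; in size the members go up to 9 non-hydrogen atoms.

What is the starting molecule? It is a single bicyclic molecule made of two rings of four atoms, which share C1 and C6. One ring runs through C8, O5, C1 and C6 and holds the one oxygen atom of the molecule. The other runs through C1, C6 and two methylene carbons.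

What sits at the reacting atoms? C8 bears a methyl group and a hydrogen. C1 and C6 each bear a hydrogen and one of the two methylene carbons. O5 bears only its two carbons, C8 and C1. The drawing marks the configuration at C8, C1 and C6.

Which bonds are lost? C8-C6 breaks and O5-C1 breaks. These are opposite sides of the oxygen ring.

What is new in the products? C8-O5 rises to a double bond, giving acetaldehyde, whose carbonyl carbon C8 bears the methyl group and a hydrogen. C1-C6 rises to a double bond, giving cyclobutene, whose alkene carbons C1 and C6 each bear one hydrogen and have no configuration marked.

The two barriers are taken from the minimum at the reactant end of the path; one level serves throughout, B3LYP-D3(BJ)/def2-SVP in the gas phase, for geometries and harmonic frequencies too; in this class one molecule passes through the saddle point. A barrier with zero-point energy is the electronic barrier plus the change in the energy that vibrations retain at absolute zero. This step's barrier: 62.0 kcal/mol in electronic energy, 57.8 kcal/mol with zero-point energy; the correction is -4.2 kcal/mol. 90 of this class's steps give a median correction of -3.1 kcal/mol; their middle four fifths span -4.0 kcal/mol to -2.4 kcal/mol; the step told here lies under that range. On a further step of the class take 3.1 kcal/mol off the electronic barrier and keep a margin of 0.9 kcal/mol: that held in at least four of five counted steps. 62.0 kcal/mol less 3.1 kcal/mol leaves 58.9 kcal/mol; computed: 57.8 kcal/mol; the gap, 1.1 kcal/mol, lies outside the margin.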